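What do the drawn structures show before any number is asked for? In `Cl[C:7]1=[CH:9][CH:8]=[CH:2]C1` a chlorine sits on C7, one end of the four-carbon run C7, C9, C8, C2 inside a five-membered ring. In `FC(F)(F)[CH:1]=[O:5]` a trifluoromethyl group sits on C1, which is doubly bonded to O5. The product `FC(F)(F)[C@H:1]1[C@@H:2]2C[C@@:7](Cl)([CH:9]=[CH:8]2)[O:5]1` tells which bonds must appear: C2-C1 forms and C7-O5 forms. C8-C9 rises to a double bond, while C2-C8, C9-C7 and C1-O5 each drop to a single bond. At the transition state the reacting atoms make a ring of six, and its shape is endo.

How high a climb would one foresee from this alone? The forecaster reasoned that the trifluoromethyl group should make the aldehyde a willing partner for the ring diene. It thought that a diene already locked in its ring would pay a small price to reach the saddle point. For the reaction energy, the forecaster argued that a strong carbonyl double bond would be given up, and that the gain should be smaller than in an all-carbon case. It expected chlorine and oxygen on the same saturated carbon to help somewhat.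

What must be fixed before an energy means anything? The convention: unless something else is named, an energy here is an electronic energy at ωB97M-V/def2-TZVP on geometries from B3LYP-D3(BJ)/def2-SVP in the gas phase, and a barrier is counted from the separated molecules. For the saddle point the calculation finds a barrier in electronic energy above the separated molecules at ωB97M-V/def2-TZVP//B3LYP-D3(BJ)/def2-SVP in the gas phase that comes to 10.3 kcal/mol. On the height of the climb, the blind forecast of 17.0 kcal/mol for the barrier in electronic energy above the separated molecules at ωB97M-V/def2-TZVP//B3LYP-D3(BJ)/def2-SVP in the gas phase lies 6.7 kcal/mol over the calculated value. The product side comes with a -20.1 kcal/mol reaction energy in electronic energy between the separate, relaxed molecules of the two sides at ωB97M-V/def2-TZVP//B3LYP-D3(BJ)/def2-SVP in the gas phase. The blind forecast of -14.0 kcal/mol for the reaction energy in electronic energy between the separate, relaxed molecules of the two sides at ωB97M-V/def2-TZVP//B3LYP-D3(BJ)/def2-SVP in the gas phase lies 6.1 kcal/mol over the calculated value.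

Is that barrier one number only? With other levels applied, on the geometries optimised at B3LYP-D3(BJ)/def2-SVP, the saddle point's and those of the minima on both sides, the barrier in electronic energy above the separated molecules in the gas phase comes to 6.1 kcal/mol at B3LYP-D3(BJ)/def2-SVP, 9.0 kcal/mol at M06-2X/6-311+G(d,p), 7.4 kcal/mol at M06-2X/6-31G(d) and 10.3 kcal/mol at ωB97M-V/def2-TZVP. Against the geometry's own level, in electronic energy in the gas phase, the change from B3LYP-D3(BJ)/def2-SVP to M06-2X/6-311+G(d,p)//B3LYP-D3(BJ)/def2-SVP raises the barrier, counted from the separated molecules, by 2.9 kcal/mol. With the other basis, in electronic energy in the gas phase, the change from B3LYP-D3(BJ)/def2-SVP to M06-2X/6-31G(d)//B3LYP-D3(BJ)/def2-SVP raises the barrier, counted from the separated molecules, by 1.4 kcal/mol.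

What does a surrounding medium do to it? For acetonitrile, going from the gas phase to a conductor-like polarizable continuum model of acetonitrile at B3LYP-D3(BJ)/def2-SVP, in electronic energy, lowers the barrier, counted from the separated molecules, by 1.2 kcal/mol. In the second model of that solvent, going from the gas phase to the SMD (solvation model based on density) continuum model of acetonitrile at B3LYP-D3(BJ)/def2-SVP, in electronic energy, moves the barrier, counted from the separated molecules, by 0.7 kcal/mol, which counts as about the same. For toluene, going from the gas phase to a conductor-like polarizable continuum model of toluene at B3LYP-D3(BJ)/def2-SVP, in electronic energy, moves the barrier, counted from the separated molecules, by 0.6 kcal/mol, which counts as about the same. Finally, going from the gas phase to the SMD (solvation model based on density) continuum model of toluene at B3LYP-D3(BJ)/def2-SVP, in electronic energy, moves the barrier, counted from the separated molecules, by 0.1 kcal/mol, which counts as about the same.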